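On seeing `C=C[C:7](=[CH2:5])[C:2](C)(N)[NH2:8]` and `C=C[C:7]1([NH2:8])[CH2:5][C:2]1(C)N`, the forecaster thought of an amino group moving from one carbon to its neighbour while a small ring closes. The drawn structures allow that reading. C2 carries a methyl group and two amino groups, one of which is N8. C7 is the inner carbon of the diene, joined to C2, to a vinyl group and to the methylene carbon C5. In the product N8 sits on C7, and C2, C5 and C7 make up a three-membered ring. Three bonds must change as drawn: C2-N8 breaks, C7-N8 forms, and C2-C5 forms. The double bond C7-C5 drops to a single bond.

The forecaster reasoned that nothing in the reactant would help such a step. To the forecaster, nitrogen was a poor migrating group, and it thought that the lone pair would not bridge two carbons comfortably. It reasoned that the bond to be broken at C2 was a strong one, and that the stabilisation of the conjugated diene would be given up on the way. The forecaster argued that the second amino group and the methyl group could support positive character at C2 as N8 departs. Even so, the forecaster expected a costly reorganisation of three bonds in one step. It reasoned that the cost should lie above that of ordinary pericyclic or nucleophilic steps. The product, with its small ring, was expected to lie above the open reactant in energy. From this the forecaster inferred that the transition state would be late, with the new bonds substantially made. For the lengths, the forecaster pictured N8 shared between C2 and C7 in a bridged arrangement, so that the new bond to nitrogen should be the shorter of the two forming bonds. The closing carbon-carbon contact was expected to be the longer one, since the forecaster assumed that carbon-carbon bond making would trail in a ring closure of this kind.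

At the saddle point the reacting atoms C2, C5, C7 and N8 form a ring of four atoms, and the optimised structure has a single imaginary frequency of 508i cm-1. The question of the ring closure comes up at once. The calculation places the two carbons at a C2-C5 distance of 2.44 Å at the transition state, against a C2-C5 distance of 1.52 Å at the product end of the path. On this contact, the blind forecast of 2.10 Å for C2-C5 at the transition state was 0.34 Å too short. The migrating nitrogen is next. The optimised geometry shows a C7-N8 distance of 1.74 Å, and the bond settles at a C7-N8 distance of 1.44 Å at the product end of the path. The blind forecast of 1.95 Å for C7-N8 at the transition state was 0.21 Å too long. The bond that N8 leaves has a C2-N8 distance of 1.48 Å at the reactant end of the path and a C2-N8 distance of 2.13 Å at the transition state.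

How much bonding stands behind these distances? A convention is needed here: by bond order is meant the Wiberg bond order in the IAO basis, by charge the IAO charge, at B3LYP-D3(BJ)/def2-SVP. In these terms the saddle point has C2-N8 with a bond order of 0.26 at the transition state, C7-N8 with a bond order of 0.58 and C2-C5 with a bond order of 0.09. Set against the whole change of each bond, C2-N8 stands at 74% of its change in bond order, and C7-N8 stands at 55% of its change in bond order. For the ring closure, C2-C5 stands at 9% of its change in bond order. The former double bond appears as C7-C5 with a bond order of 1.32. As for the sequence, along the path C7-N8 changes before C2-C5, and along the path C2-N8 changes before C2-C5. The motion across the saddle point is shared out as follows: C7-N8 makes up 72% of the stretching of the three forming and breaking bonds in the imaginary mode, and C2-N8 makes up 24% of the stretching of the three forming and breaking bonds in the imaginary mode. The methylene carbon is found as C5 with a charge of -0.30 e at the reactant end of the path and C5 with a charge of -0.61 e at the transition state. Over the three bonds, on average the three forming and breaking bonds stand at 46% of their change in bond order. Regarding the place of the saddle point on the path, the blind forecast that the transition state would be late does not hold: this is a central transition state.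

The energies remain. Their convention: energies are given in electronic energy at ωB97M-V/def2-TZVP//B3LYP-D3(BJ)/def2-SVP in the gas phase, unless something else is named, and a barrier is counted from the minimum at the reactant end of the path. The two minima are separated by a reaction energy of 8.2 kcal/mol in electronic energy between the minima at the two ends of the path at ωB97M-V/def2-TZVP//B3LYP-D3(BJ)/def2-SVP in the gas phase. The climb to the saddle point comes out as a barrier of 71.7 kcal/mol in electronic energy above the minimum at the reactant end of the path at ωB97M-V/def2-TZVP//B3LYP-D3(BJ)/def2-SVP in the gas phase. Here the blind forecast of 55.0 kcal/mol for the barrier in electronic energy above the minimum at the reactant end of the path at ωB97M-V/def2-TZVP//B3LYP-D3(BJ)/def2-SVP in the gas phase was 16.7 kcal/mol too low.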